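`CO[C:5]1=[CH:6][C:7](=O)[C@H:4]1CC#N>>CO/[C:5]([CH:6]=[C:7]=O)=[CH:4]\CC#N`

`CO[C:5]1=[CH:6][C:7](=O)[C@H:4]1OC(C)(C)C>>CO/[C:5]([CH:6]=[C:7]=O)=[CH:4]\OC(C)(C)C`

One class holds both reactions shown: taken from left to right as drawn, either one is an electrocyclic ring opening of a cyclobutenone to a vinylketene.

The cyanomethyl member and the tert-butoxy member rework the same four carbons, C4, C5, C6 and C7, in the same way. On the left-hand side of each reaction these carbons make up a four-membered ring, with a ketone at C7, a methoxy group on C5 and a ring double bond between C5 and C6. On the right-hand side of each there is no ring: an open chain ends in a ketene unit. The C7-C4 bond breaks. The C6-C5 bond drops to a single bond. The C5-C4 bond rises to a double bond, and so does the C7-C6 bond. The one group changed from member to member sits on C4: a cyanomethyl group, joined through its methylene carbon, in the cyanomethyl member, and a tert-butoxy group, joined through its oxygen, in the tert-butoxy member. On both sides of each reaction this group stands directly on C4, an atom whose bonds change. On the left-hand side C4 is a ring carbon bonded to C5 and C7; on the right-hand side it is the far end of the new double bond to C5.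

The same structures, those optimised in the gas phase, are used in both media; neither the kind of energy nor the level changes: each number is an electronic reaction energy at B3LYP-D3(BJ)/def2-SVP; a difference of 1.0 kcal/mol or less is too close to call; above that, the lower reaction energy is the more negative or less positive one; one definition serves both members: right-hand side less left-hand side, taken between the reactant and the product, each at its lowest located minimum.

The reaction energies in the gas phase are 4.7 kcal/mol (the cyanomethyl member) and 3.6 kcal/mol (the tert-butoxy member); the difference comes to 1.1 kcal/mol, and the lower value belongs to the tert-butoxy member.

The cyanomethyl member has a reaction energy of 6.4 kcal/mol in a conductor-like polarizable continuum model of toluene, the tert-butoxy member one of 4.4 kcal/mol, so that the tert-butoxy member lies 2.0 kcal/mol lower.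

Run the tert-butoxy member's reaction forwards and the cyanomethyl member's backwards, on paper: the energy of that exchange is the tert-butoxy member's reaction energy less the cyanomethyl member's.

As the medium changes, the cyanomethyl member's reaction energy shifts by +1.7 kcal/mol, the tert-butoxy member's by +0.8 kcal/mol; the difference was -1.1 kcal/mol and becomes -2.0 kcal/mol: a change of 0.9 kcal/mol.

Within the class (275 counted pairs from 256 reactions), 0.3 kcal/mol is the median size of a difference's change, 1.0 kcal/mol that of a reaction energy's shift; in eight pairs out of ten the change is 0.5 kcal/mol or less; for the 198 pairs that can be ranked in the gas phase, the ranking in the conductor-like model of toluene is the same in 188, reversed in none and too close to call in 10; that count includes this pair.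

For a pair of the class that was not counted, take the difference as it stands in the gas phase and use that value in the conductor-like model of toluene: eight pairs out of ten stay within 0.5 kcal/mol; of the 198 ranked pairs the ranking survives in 188; one reaction energy alone shifts by 1.0 kcal/mol in the median, at least double the 0.3 kcal/mol of a difference; agreement between the two settings is counted; the accuracy of the continuum model is a separate matter.

Held against that rule, this pair's difference changes by 0.9 kcal/mol, outside the rule's 0.5 kcal/mol; and the tert-butoxy member keeps the lower reaction energy from the gas phase to the conductor-like model of toluene.

How often such an estimate holds was counted on some computed cases of the class; for further cases it may hold less often.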